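I start with what is drawn. The diene is `C/[CH:7]=[CH:8]/[CH:9]=[CH2:3]`, with a methyl group on C7 and a bare methylene end at C3. The aldehyde is `FC(F)C[CH:2]=[O:4]`. Its carbon C2 carries a methylene, and that methylene carries the difluoromethyl group. In the other member the aldehyde is `CN(C)C(=O)C[CH:2]=[O:4]`, and the same methylene carries the dimethylcarbamoyl group. That is the one change. The group stands one atom away from C2, on the methylene, and neither C2 nor O4 touches it directly.

Now the bonds. C3-C2 forms and C7-O4 forms. C2-O4, C7-C8 and C9-C3 drop to single bonds, and C8-C9 rises to a double bond. The ring of `C[C@@H:7]1[CH:8]=[CH:9][CH2:3][C@@H:2](CC(F)F)[O:4]1` holds six atoms: O4, C2, C3, C9, C8 and C7.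

From the structures, what would the change do? The forecaster reasoned that the two fluorines would withdraw density from C2. It reasoned that this pull would make C2 more electrophilic. The forecaster argued that the nitrogen lone pair would mute the pull of the dimethylcarbamoyl group. The forecaster pictured the free amide folding its carbonyl oxygen toward the aldehyde, and it reasoned that unwinding this fold would cost something. The forecaster expected the difluoromethyl aldehyde to have the lower barrier, with the amide member lagging behind it.

Now the energies. Unless something else is named, barriers are counted from the separated molecules and given in electronic energy, in the gas phase, at ωB97M-V/def2-TZVP//B3LYP-D3(BJ)/def2-SVP. The blind forecast that the difluoromethyl member would have the lower barrier does not hold: the barrier in electronic energy above the separated molecules at ωB97M-V/def2-TZVP//B3LYP-D3(BJ)/def2-SVP in the gas phase for the difluoromethyl member, 21.3 kcal/mol, is higher than that for the dimethylcarbamoyl member, 20.2 kcal/mol. Set side by side, the barrier in electronic energy above the separated molecules at ωB97M-V/def2-TZVP//B3LYP-D3(BJ)/def2-SVP in the gas phase of the difluoromethyl member lies 1.1 kcal/mol above that of the dimethylcarbamoyl member. I turn to the size of the gap. The blind forecast of 1.5 kcal/mol for the gap by which the difluoromethyl member would lie below the other, both barriers taken in electronic energy above the separated molecules at ωB97M-V/def2-TZVP//B3LYP-D3(BJ)/def2-SVP in the gas phase, came out 2.6 kcal/mol too large.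

Next I look inside each transition state. By bond order is meant the Wiberg bond order in the IAO basis, by charge the IAO charge, at B3LYP-D3(BJ)/def2-SVP. The change stands close to C2. The bond to ask about is C3-C2, and I set it against C7-O4. C3-C2 is further along than C7-O4 at the transition state of the difluoromethyl member. Now the other member: at the transition state of the dimethylcarbamoyl member, C7-O4 is less advanced than C3-C2.

I put the two members next to each other, atom by atom. The two members are about the same in the share of its change in bond order that C3-C2 has made, the share of its change in bond order that C7-O4 has made, the charge on C3, the charge on C7, the charge on C2 and the charge on O4, all at the transition state.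

Where on the path does each saddle point stand? The transition state is central in both members.

And where does each step end? The reaction energy in electronic energy between the separate, relaxed molecules of the two sides at ωB97M-V/def2-TZVP//B3LYP-D3(BJ)/def2-SVP in the gas phase for the dimethylcarbamoyl member, -28.8 kcal/mol, is higher than that for the difluoromethyl member, -30.7 kcal/mol.

Last, I take the barriers once more. The barrier in electronic energy above the separated molecules at B3LYP-D3(BJ)/def2-SVP in the gas phase for the dimethylcarbamoyl member, 14.1 kcal/mol, and that for the difluoromethyl member, 14.7 kcal/mol, are about the same.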